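`FC(F)(F)c1ccc(/[CH:3]=[CH:4]/[CH2:6][SiH3:1])cc1>>FC(F)(F)c1ccc([C@@H:3]([CH:4]=[CH2:6])[SiH3:1])cc1`

`CC(=O)O/[CH:3]=[CH:4]/[CH2:6][SiH3:1]>>CC(=O)O[C@H:3]([CH:4]=[CH2:6])[SiH3:1]`

As drawn, from left to right, either reaction is a 1,3-silyl shift of an allylsilane.

The single change between the two structures is the group on C3. The 4-(trifluoromethyl)phenyl member has a benzene ring there, bonded to C3 through a ring carbon, with the trifluoromethyl group para to that position. The acetoxy member has the oxygen of an acetate bonded straight to C3. The rest of the two reactants is identical: a three-carbon chain C3, C4, C6 with a trans double bond between C3 and C4, and a silyl group, Si1 with its three hydrogens, on the methylene carbon C6. Note for later: in both members, Si1-C3 forms and Si1-C6 breaks, so the silyl group passes from one end of the chain to the other. In the same step, C4-C3 drops to a single bond and C6-C4 rises to a double bond. The changed group therefore sits directly on a reacting atom: C3 is the carbon that gains the bond to silicon. Nothing inside the group changes as drawn. Each product has a methylene end at C6, double-bonded to C4. Its C3 carries four different substituents: hydrogen, Si1, C4 and the changed group, drawn with one configuration.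

Gaps of 1.0 kcal/mol or less are left uncalled; each structure is the one optimised in the gas phase, with the solvent model added by a single-point calculation; the barriers are given in electronic energy, all of them at B3LYP-D3(BJ)/def2-SVP; the two barriers have the same kind of zero: the reactant at its lowest located minimum.

The 4-(trifluoromethyl)phenyl member's barrier stands at 47.5 kcal/mol and the acetoxy member's at 54.9 kcal/mol in the gas phase: the two lie 7.4 kcal/mol apart, and the 4-(trifluoromethyl)phenyl member has the lower barrier.

The 4-(trifluoromethyl)phenyl member comes to a barrier of 46.9 kcal/mol in a conductor-like polarizable continuum model of toluene, the acetoxy member to one of 55.2 kcal/mol: the 4-(trifluoromethyl)phenyl member has the lower barrier, by 8.3 kcal/mol.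

With the change of medium the 4-(trifluoromethyl)phenyl member's barrier moves by -0.6 kcal/mol and the acetoxy member's by +0.3 kcal/mol; with its sign, as the acetoxy member's barrier less the 4-(trifluoromethyl)phenyl member's, the gap reads +7.4 kcal/mol and then +8.3 kcal/mol: a move of 0.9 kcal/mol.

Among 257 counted pairs that 198 reactions of the class form, barriers move by 0.6 kcal/mol in the median, gaps by 0.2 kcal/mol, each taken without its sign; in eight of ten pairs the gap moves by 0.5 kcal/mol at most; of the 166 pairs whose gap is called in the gas phase, the order in the conductor-like model of toluene is the same in 162, the reverse in none and too close to call in 4; this pair is one of those counted.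

If a further pair of this class is in question, the gap in the gas phase carries over to the conductor-like model of toluene as it is, within 0.5 kcal/mol in eight cases of ten; a barrier by itself moves by 0.6 kcal/mol in the median, at least twice as far as a gap (0.2 kcal/mol); the 0.5 kcal/mol comes from the spread of the gaps' moves and says nothing of the error of the continuum model.

This pair's gap moves by 0.9 kcal/mol, beyond the allowance of 0.5 kcal/mol; and the order stands: the lower barrier is the 4-(trifluoromethyl)phenyl member's in the gas phase and in the conductor-like model of toluene.

How often such an estimate holds was counted on some computed cases of the class; for further cases it may hold less often.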